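A: Start from the reactant `[O-][C@H:6]([CH2:8][CH:9]=[CH2:2])[CH:4]=[CH2:7]`. C6 bears the negatively charged oxygen, a vinyl group through C4 and C7, and an allyl group through C8, C9 and C2. The six carbons make a hexadiene with two terminal methylene ends, C2 and C7.

B: Which bonds must change to reach `[O-]/[CH:6]=[CH:4]\[CH2:7][CH2:2][CH:9]=[CH2:8]`?

A: C2-C7 forms and C8-C6 breaks. C9-C8 rises to a double bond and C6-C4 rises to a double bond. C2-C9 drops to a single bond and C4-C7 drops to a single bond. The reacting atoms form a ring of six at the transition state, a chair.

B: What would one expect for the height, from the structures alone?

A: The forecaster reasoned that the charge would spread from the oxygen into the developing enolate as the breaking bond stretches. It reasoned that this should weaken that bond. With no surrounding medium to hold the localized charge, the effect was expected to be at its strongest. The forecaster expected the barrier to stay above zero, since a carbon-carbon single bond should still be stretched before the new one is made.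

B: And the reaction energy?

A: The forecaster thought that turning an isolated alkoxide into a conjugated enolate should release energy. It judged that the substitution balance of the alkenes would be roughly neutral.

B: Fix the convention, then.

A: Here barriers are counted from the reactant at its lowest located minimum; unless something else is named they are given in electronic energy, in the gas phase, at ωB97M-V/def2-TZVP//B3LYP-D3(BJ)/def2-SVP. The calculation gives a barrier of 12.8 kcal/mol in electronic energy above the reactant at its lowest located minimum at ωB97M-V/def2-TZVP//B3LYP-D3(BJ)/def2-SVP in the gas phase.

B: From where else is it counted?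

A: From the end of the path the calculation gives a barrier of 12.8 kcal/mol in electronic energy above the minimum at the reactant end of the path at ωB97M-V/def2-TZVP//B3LYP-D3(BJ)/def2-SVP in the gas phase.

B: How does the forecast stand on the height?

A: On that, the blind forecast of 12.0 kcal/mol for the barrier in electronic energy above the reactant at its lowest located minimum at ωB97M-V/def2-TZVP//B3LYP-D3(BJ)/def2-SVP in the gas phase came out 0.8 kcal/mol too low, which counts as a hit.

B: What do other levels give on this geometry?

A: In the calculation the same saddle point gives a barrier in electronic energy above the reactant at its lowest located minimum in the gas phase of 6.8 kcal/mol at B3LYP-D3(BJ)/def2-SVP, 6.6 kcal/mol at B3LYP-D3(BJ)/def2-TZVP, 12.2 kcal/mol at M06-2X/6-31G(d), 12.5 kcal/mol at ωB97X-D/6-311+G(d,p) and 12.8 kcal/mol at ωB97M-V/def2-TZVP. Against the geometry's own level, going from B3LYP-D3(BJ)/def2-SVP to B3LYP-D3(BJ)/def2-TZVP//B3LYP-D3(BJ)/def2-SVP, in electronic energy in the gas phase, moves the barrier by 0.2 kcal/mol, which counts as about the same. Next, going from B3LYP-D3(BJ)/def2-SVP to M06-2X/6-31G(d)//B3LYP-D3(BJ)/def2-SVP, in electronic energy in the gas phase, raises the barrier by 5.5 kcal/mol. Likewise, going from B3LYP-D3(BJ)/def2-SVP to ωB97X-D/6-311+G(d,p)//B3LYP-D3(BJ)/def2-SVP, in electronic energy in the gas phase, raises the barrier by 5.8 kcal/mol.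

B: And the two sides of the reaction?

A: On the reaction energy, the blind forecast of -20.0 kcal/mol for the reaction energy in electronic energy between the separate, relaxed molecules of the two sides at ωB97M-V/def2-TZVP//B3LYP-D3(BJ)/def2-SVP in the gas phase came out 0.1 kcal/mol too low, which counts as a hit.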